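Which bonds are gone and which are new on the product side of `CC[n:9]1[n:7][c:3](C(C)C)[o:8][c:5]1=O>>CC[N-:9][N+:7]#[C:3]C(C)C.O=[C:5]=[O:8]`, and what does this step say for a further step of its class? In the reactant `CC[n:9]1[n:7][c:3](C(C)C)[o:8][c:5]1=O`, an ethyl group sits on N9, an isopropyl group on C3 and a carbonyl oxygen outside the ring on C5. The step drawn here, read from left to right, is a loss of carbon dioxide from a 1,3,4-oxadiazol-2(3H)-one to a nitrile imine.

The reactant is a neutral five-membered ring with two adjacent nitrogens, one ring oxygen and two ring carbons. Within it, N9 is bonded to N7 and C5, C3 to N7 and O8, and C5 to O8 as well. The first product, `CC[N-:9][N+:7]#[C:3]C(C)C`, is the nitrile imine, an open chain in which N9, with a formal negative charge, is bonded to N7, with a formal positive charge, and N7 to C3. The second product, `O=[C:5]=[O:8]`, is carbon dioxide, made up of C5, O8 and the carbonyl oxygen. Two bonds break: C3-O8 and N9-C5. As drawn, no two atoms that were apart in the reactant become bonded. The new bonds are multiple bonds between atoms that were already joined: C5-O8 rises to a double bond, and C3-N7 is drawn as a triple bond in the nitrile imine.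

All energies are electronic energies in the gas phase; a reaction energy is the difference between the separate, relaxed molecules of the two sides; the geometries come from B3LYP-D3(BJ)/def2-SVP and stay the same at both levels. The reaction energy of this step is 50.7 kcal/mol at B3LYP-D3(BJ)/def2-SVP, 42.8 kcal/mol at B3LYP-D3(BJ)/def2-TZVP: a shift of -7.9 kcal/mol. In this class, with 111 steps counted, the shift has its median at -7.5 kcal/mol; -7.9 kcal/mol to -6.9 kcal/mol holds eight of ten; this step, one of those counted, lies at the lower end of that span. For a further step of this class, take 7.5 kcal/mol off its reaction energy at B3LYP-D3(BJ)/def2-SVP to estimate the one at B3LYP-D3(BJ)/def2-TZVP, allowing 0.6 kcal/mol, that span's farthest reach from its median; the margin tells how well the one level can stand in for the other in this class, not how accurate either is. On this step: 50.7 kcal/mol less 7.5 kcal/mol gives 43.2 kcal/mol; at B3LYP-D3(BJ)/def2-TZVP the calculation gives 42.8 kcal/mol, 0.4 kcal/mol away, inside the margin.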